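`CC(C)O[C@H]1C[C@H:8]2[N:3]=[N:5][C@@H:9]1[CH:6]=[N:4]2`

In the reactant the bridgehead carbon C8 carries N3, N4 and a methylene group, while the bridgehead carbon C9 carries N5, C6 and the ring carbon that bears the isopropoxy group. N3 and N5 are joined by a double bond, and so are N4 and C6. The step as drawn is `CC(C)O[C@H]1C[C@H:8]2[N:3]=[N:5][C@@H:9]1[CH:6]=[N:4]2>>CC(C)O[C@H]1C[CH:8]=[N:4][CH:6]=[CH:9]1.[N:5]#[N:3]`. As drawn, from left to right, this step is a retro-Diels-Alder loss of dinitrogen from the bridged adduct of an azine and an alkene or allene. Two bonds break, C9-N5 and N3-C8. C9-C6 and C8-N4 rise to double bonds, N4-C6 drops to a single bond, and N5-N3 rises to a triple bond. The ring left in `CC(C)O[C@@H]1C=CN=CC1` has six atoms.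

The forecaster reasoned that the great stability of dinitrogen would make the path strongly downhill, so the transition state should be early, on the reactant side. The forecaster argued that the pericyclic character of the step would keep it in one stage with no intermediate. It reasoned that C9-N5 should run ahead of N3-C8 by a small margin, since the centre developing at C9 could pass its character through C6 and N4 onto the electronegative nitrogen. The forecaster judged that the forming triple bond of dinitrogen should pull the barrier down, while the product ring would offer no comparable help.

Unless the sentence names something else, read every energy as electronic energy at B3LYP-D3(BJ)/def2-SVP in the gas phase and every barrier as measured from the minimum at the reactant end of the path. By bond order is meant the Wiberg bond order in the IAO basis. The bonds to watch are C9-N5 and N3-C8: the point at 4% of the stretch of the path in which the bonds change has an electronic energy at B3LYP-D3(BJ)/def2-SVP in the gas phase of 1.8 kcal/mol above the minimum at the reactant end of the path, with 1.61 Å for C9-N5 (bond order 0.84), 1.58 Å for N3-C8 (0.86).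

Where does the transition state lie? The transition state lies at 26% of the stretch of the path in which the bonds change. The calculation gives a 10.1 kcal/mol barrier above the minimum at the reactant end of the path, in electronic energy at ωB97M-V/def2-TZVP//B3LYP-D3(BJ)/def2-SVP in the gas phase. Beside it stands a 6.6 kcal/mol barrier above the minimum at the reactant end of the path, in electronic energy at B3LYP-D3(BJ)/def2-SVP in the gas phase. The blind forecast of 31.0 kcal/mol for the barrier in electronic energy above the minimum at the reactant end of the path at B3LYP-D3(BJ)/def2-SVP in the gas phase turned out 24.4 kcal/mol too high. As to the position of the saddle point on the path, the blind forecast that the transition state would be early holds: early or late is judged here by the bond orders: on average the two breaking bonds have come 37% of their way at the transition state (early under 40%, late over 60%), which makes it early; the place on the way, in per cent of the stretch, is a second measure. The blind forecast that the path would run in one stage holds: the path has a single stage.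

Do C9-N5 and N3-C8 change together or one after the other? At the transition state, C9-N5 and N3-C8 are about equally far along. C9-N5 has made half of its change by 33% of the stretch of the path in which the bonds change, and N3-C8 has made half of its change by 36% of that stretch. On the sequence of the two breaks, the blind forecast that C9-N5 would change before N3-C8 along the path stays open: the calculation does not settle it.

Turning again to C9-N5 and N3-C8, the point at 49% of the stretch of the path in which the bonds change has an electronic energy at B3LYP-D3(BJ)/def2-SVP in the gas phase of 0.4 kcal/mol below the minimum at the reactant end of the path, with 2.08 Å for C9-N5 (bond order 0.27), 2.01 Å for N3-C8 (0.30). At 49% of that stretch the path is not yet at its end: the energy there lies 34.4 kcal/mol above the minimum at the product end of the path. The step has a reaction energy that comes to -34.8 kcal/mol between the minima at the two ends of the path, in electronic energy at B3LYP-D3(BJ)/def2-SVP in the gas phase.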